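Notes to self on `[CH:2]#[N+:9][NH-:6].C[Si](C)(C)[C:1]#[CH:7]>>C[Si](C)(C)[c:1]1[cH:2][n:9][nH:6][cH:7]1`. Start with what sits where. In `[CH:2]#[N+:9][NH-:6]` the three reacting atoms stand in a row: C2 carries one hydrogen, N9 in the middle has the formal positive charge, and N6 at the other end carries one hydrogen and the formal negative charge. In `C[Si](C)(C)[C:1]#[CH:7]` the triple bond runs between C1 and C7. C1 bears the trimethylsilyl group, C7 bears only a hydrogen.

The product `C[Si](C)(C)[c:1]1[cH:2][n:9][nH:6][cH:7]1` tells which ends meet. C2-C1 forms and N6-C7 forms. So the carbon end of the three-atom partner goes to the silyl-bearing carbon, and the nitrogen end goes to the unsubstituted alkyne carbon. In the drawn product the silyl group stands on a ring carbon flanked by two ring carbons that each hold a hydrogen. At the saddle point the reacting atoms C1, C2, N9, N6 and C7 form a ring of five atoms.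

The saddle point and the minima on both sides were optimised at B3LYP-D3(BJ)/def2-SVP in the gas phase; every other level below is a single point on those geometries. Questions to carry along: how high is the barrier at the level of the geometries? What does each other level give for it? How much of it belongs to the dispersion term?

Convention for these notes: unless something else is named, an energy here is an electronic energy at B3LYP-D3(BJ)/def2-SVP in the gas phase, and a barrier is counted from the separated molecules.

Barriers, going level by level. The level of the geometries itself yields a barrier of 4.6 kcal/mol in electronic energy above the separated molecules at B3LYP-D3(BJ)/def2-SVP in the gas phase. With the dispersion term left out there is a barrier of 10.6 kcal/mol in electronic energy above the separated molecules at B3LYP/def2-SVP//B3LYP-D3(BJ)/def2-SVP in the gas phase. Next basis set, same functional with its dispersion term: a barrier of 3.6 kcal/mol in electronic energy above the separated molecules at B3LYP-D3(BJ)/6-31G(d)//B3LYP-D3(BJ)/def2-SVP in the gas phase. Then the triple-zeta basis, for which I note a barrier of 6.7 kcal/mol in electronic energy above the separated molecules at B3LYP-D3(BJ)/def2-TZVP//B3LYP-D3(BJ)/def2-SVP in the gas phase. With the next functional the calculation finds a barrier of 5.6 kcal/mol in electronic energy above the separated molecules at PBE0-D3(BJ)/def2-TZVP//B3LYP-D3(BJ)/def2-SVP in the gas phase. The remaining level has a barrier of 7.7 kcal/mol in electronic energy above the separated molecules at ωB97M-V/def2-TZVP//B3LYP-D3(BJ)/def2-SVP in the gas phase.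

Reaction energies, same order. At the level of the geometries I have a reaction energy in electronic energy between the separate, relaxed molecules of the two sides at B3LYP-D3(BJ)/def2-SVP in the gas phase that comes to -104.8 kcal/mol. Leaving the dispersion term out, the computed value is a reaction energy in electronic energy between the separate, relaxed molecules of the two sides at B3LYP/def2-SVP//B3LYP-D3(BJ)/def2-SVP in the gas phase that comes to -99.1 kcal/mol. Next in line stands a reaction energy in electronic energy between the separate, relaxed molecules of the two sides at B3LYP-D3(BJ)/6-31G(d)//B3LYP-D3(BJ)/def2-SVP in the gas phase that comes to -104.9 kcal/mol. After it comes a reaction energy in electronic energy between the separate, relaxed molecules of the two sides at B3LYP-D3(BJ)/def2-TZVP//B3LYP-D3(BJ)/def2-SVP in the gas phase that comes to -96.5 kcal/mol. Then a reaction energy in electronic energy between the separate, relaxed molecules of the two sides at PBE0-D3(BJ)/def2-TZVP//B3LYP-D3(BJ)/def2-SVP in the gas phase that comes to -109.2 kcal/mol. The sixth entry is a reaction energy in electronic energy between the separate, relaxed molecules of the two sides at ωB97M-V/def2-TZVP//B3LYP-D3(BJ)/def2-SVP in the gas phase that comes to -105.2 kcal/mol.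

Now the shifts against the level of the geometries. On the dispersion term: at B3LYP-D3(BJ)/def2-SVP, in electronic energy, the D3(BJ) dispersion term lowers the barrier, counted from the separated molecules, by 6.0 kcal/mol. In electronic energy in the gas phase, the change from B3LYP-D3(BJ)/def2-SVP to B3LYP-D3(BJ)/def2-TZVP//B3LYP-D3(BJ)/def2-SVP raises the barrier, counted from the separated molecules, by 2.1 kcal/mol. In electronic energy in the gas phase, the change from B3LYP-D3(BJ)/def2-SVP to PBE0-D3(BJ)/def2-TZVP//B3LYP-D3(BJ)/def2-SVP moves the barrier, counted from the separated molecules, by 1.0 kcal/mol, which counts as about the same. In electronic energy in the gas phase, the change from B3LYP-D3(BJ)/def2-SVP to ωB97M-V/def2-TZVP//B3LYP-D3(BJ)/def2-SVP raises the barrier, counted from the separated molecules, by 3.1 kcal/mol.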